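`C[C@@:4]1(c2ccccn2)[CH:5]=[CH:2][O:9]1`

A methyl group and a pyridine ring share one carbon, C4, in the reaction `C[C@@:4]1(c2ccccn2)[CH:5]=[CH:2][O:9]1>>C/[C:4](c1ccccn1)=[CH:5]/[CH:2]=[O:9]`. The step drawn here, read from left to right, is a four-electron ring opening of a 2H-oxete. The reactant `C[C@@:4]1(c2ccccn2)[CH:5]=[CH:2][O:9]1` is a four-membered ring of C4, C5, C2 and O9. C4 is the ring's saturated carbon: it carries the methyl group and the pyridine ring, joined through the carbon next to the ring nitrogen, and it is bonded to O9 and C5. C5 and C2 each carry one hydrogen and share the ring's double bond, and O9 links C2 back to C4. The O9-C4 bond breaks, and the four-membered ring is gone. The C2-O9 bond rises to a double bond, and C2 ends as an aldehyde carbon. The C5-C4 bond rises to a double bond, and the C2-C5 bond drops to a single bond. The product `C/[C:4](=[CH:5]/[CH:2]=[O:9])c1ccccn1` is an open-chain unsaturated aldehyde. As drawn, the pyridine ring on C4 and the aldehyde carbon C2 lie on the same side of the C5-C4 double bond. C4 is a stereocentre in the reactant and none in the product. The zero of every barrier is the reactant at its lowest located minimum; all barriers rest on electronic energies from B3LYP-D3(BJ)/def2-SVP; the structures are the gas-phase ones throughout, and a solvent model is laid on them in single-point calculations. In the gas phase this step's barrier is 21.9 kcal/mol; in a conductor-like polarizable continuum model of toluene it is 20.7 kcal/mol, a shift of -1.2 kcal/mol with the change of medium. In the class as counted, 318 steps, a median shift of -0.9 kcal/mol is found, and a span of -1.3 kcal/mol to -0.4 kcal/mol for eight of ten; this step, itself counted, lies within that span. As for a further step of this class, take 0.9 kcal/mol off its barrier in the gas phase to estimate the one in the conductor-like model of toluene; that estimate has a margin of 0.5 kcal/mol (so far does the span reach from its median); that margin is on the change of medium alone; with 0.5 kcal/mol of margin on 0.9 kcal/mol, eight cases of ten share the sign of the shift, while its size runs from -1.3 kcal/mol to -0.4 kcal/mol. For the step at hand, 21.9 kcal/mol less 0.9 kcal/mol gives 21.0 kcal/mol; computed in the conductor-like model of toluene, the barrier is 20.7 kcal/mol, a distance of 0.3 kcal/mol, inside the margin; with nothing taken off the gap would be 1.2 kcal/mol.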